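`CCC(=O)[C:3]1=[CH:5][O:1][C:7]1(C)C>>CCC(=O)[C:3]([CH:5]=[O:1])=[C:7](C)C`

`CC(C)(C)O[C:3]1=[CH:5][O:1][C:7]1(C)C>>CC(C)(C)O[C:3]([CH:5]=[O:1])=[C:7](C)C`

The pair shown is made of two reactions of a single class: from left to right as drawn, a four-electron ring opening of a 2H-oxete each time.

The single change between the two structures is the group on C3: a propanoyl group in the propanoyl member, a tert-butoxy group in the tert-butoxy member. The propanoyl group is attached to C3 through its carbonyl carbon, the tert-butoxy group through its oxygen atom. The left-hand side of each reaction is one molecule built on a four-membered ring of three carbon atoms and one oxygen atom. In that ring, C3 and C5 are joined by a double bond, and O1 links C5 to C7, the ring carbon with two methyl groups. The right-hand side is one open-chain molecule with no ring. Its C5 is an aldehyde carbon bearing O1 and attached to C3, and C3 is a carbon of an alkene whose other end is C7. In both members the O1-C7 bond breaks, O1-C5 rises to a double bond, C3-C7 rises to a double bond, and C5-C3 drops to a single bond. On each side the varied group is bonded directly to C3, an atom with bonds that change.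

Right-hand side less left-hand side, taken between the reactant and the product, each at its lowest located minimum: that is either member's reaction energy; what is compared throughout is the electronic reaction energy in the gas phase; reaction energies are ranked with their signs, the more negative being the lower, and not ranked at 1.0 kcal/mol or less apart; at neither level is a structure relaxed again: reactants and products stand as optimised at B3LYP-D3(BJ)/def2-SVP.

The propanoyl member's reaction energy at B3LYP-D3(BJ)/def2-SVP amounts to -16.0 kcal/mol, the tert-butoxy member's to -26.6 kcal/mol; the tert-butoxy member's reaction energy is the lower of the two, by 10.6 kcal/mol.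

For the reaction energy at B3LYP-D3(BJ)/def2-TZVP the calculation returns -16.6 kcal/mol for the propanoyl member and -26.9 kcal/mol for the tert-butoxy member: the tert-butoxy member is lower in reaction energy by 10.3 kcal/mol.

Subtracting the propanoyl member's reaction energy from the tert-butoxy member's gives the energy of a formal exchange: the tert-butoxy member's reaction forwards, the propanoyl member's backwards.

The step from B3LYP-D3(BJ)/def2-SVP to B3LYP-D3(BJ)/def2-TZVP changes the reaction energy of the propanoyl member by -0.6 kcal/mol and that of the tert-butoxy member by -0.3 kcal/mol; the difference reads -10.6 kcal/mol at B3LYP-D3(BJ)/def2-SVP and -10.3 kcal/mol at B3LYP-D3(BJ)/def2-TZVP and so changes by 0.3 kcal/mol.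

For 368 pairs from 264 reactions of the class, one reaction energy shifts by 0.9 kcal/mol and a pair's difference by 0.6 kcal/mol (median sizes); in eight pairs out of ten the difference changes by 1.2 kcal/mol at most; 303 pairs can be ranked at B3LYP-D3(BJ)/def2-SVP, and at B3LYP-D3(BJ)/def2-TZVP the ranking is unchanged in 286, reversed in none and lost, as too close, in 17; that count includes this pair.

In the case of one more pair from this class, the difference at B3LYP-D3(BJ)/def2-SVP is kept as the estimate at B3LYP-D3(BJ)/def2-TZVP, with 1.2 kcal/mol either way covering eight cases out of ten; the lower member stays the lower in 286 of 303 pairs that can be ranked; one reaction energy alone shifts by 0.9 kcal/mol in the median, more than the 0.6 kcal/mol of a difference but short of double; the accuracy of either level is not what these counts test.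

This pair: a change of 0.3 kcal/mol in the difference, within the 1.2 kcal/mol that covers eight pairs in ten; the tert-butoxy member stays the lower member, at B3LYP-D3(BJ)/def2-SVP and at B3LYP-D3(BJ)/def2-TZVP.

How often such an estimate holds was counted on some computed cases of the class; for further cases it may hold less often.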